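Let us read the drawing before anything else. The reactant is `C[C:1](=[O:8])[NH:7][CH2:6]O`. C1 is a carbonyl carbon: it bears a methyl group, the doubly bonded O8 and the nitrogen N7. N7 carries one hydrogen and is bonded to C6. C6 is a methylene carbon with a hydroxyl group on it, and H6 is one of its two hydrogens. You have, in a short chain, an amide unit and a hydroxymethyl group sharing one nitrogen.

Which bonds change in each channel? Channel 2 is written `C[C:1](=O)[NH:7][CH2:6]O>>[H]/[N:7]=[CH:6]\O.C[CH:1]=O`. Between reactant and products C6-H6 breaks, C1-H6 forms and N7-C1 breaks, which leaves two molecules, `[H]/N=C\O` and `CC=O`. Channel 1 is written `C[C:1](=[O:8])[NH:7][CH2:6]O>>[H]/[N:7]=[C:1](\C)[O:8][CH2:6]O`. There C6-N7 breaks and C6-O8 forms, and the product is the single molecule `[H]/N=C(\C)OCO`. In both channels the reacting atoms form a ring of four atoms at the transition state.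

What would you say from the structures alone? A forecaster who saw no number reasoned that the comparison should come down to which atom is handed across the small ring. It reasoned that a saturated carbon would bond poorly to two heteroatoms at once in a ring of that size. It argued that a hydrogen could bridge two carbons there far more comfortably, and that the electron flow toward the carbonyl carbon would be well organised. The forecaster expected that channel 2 would have the lower barrier, by a clear margin.

Now look at the saddle points as still pictures. For channel 2 the calculation gives 1.33 Å for C1-H6 and 1.60 Å for C6-H6 and 1.65 Å for N7-C1 at the transition state of channel 2. For channel 1 it gives 2.18 Å for C6-O8 and 2.37 Å for C6-N7 at the transition state of channel 1.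

How far has each bond changed? A word on the measure: by bond order is meant the Wiberg bond order in the IAO basis, at B3LYP-D3(BJ)/def2-SVP on the data set's geometries. In the hydrogen transfer, on average the three forming and breaking bonds stand at 57% of their change in bond order at the transition state of channel 2. In the carbon transfer, on average the two forming and breaking bonds stand at 54% of their change in bond order at the transition state of channel 1. On where the saddle points stand: the transition state is central in both channels.

How high are the barriers? The convention comes before any energy: the level is B3LYP-D3/TZVP in the gas phase and the energies are given in electronic energy, unless something else is named; a barrier is counted from the reactant as the data set optimised it on its own. The energies are the RGD1 data set's own, at B3LYP-D3/TZVP; the set assigned each saddle point to its reaction with a trained classifier and reports no path followed from any of them at a DFT level; bond orders and charges are ours, at B3LYP-D3(BJ)/def2-SVP on the data set's geometries. On the two barriers: the blind forecast that channel 2 would have the lower barrier does not hold: the barrier in electronic energy at B3LYP-D3/TZVP in the gas phase (above the reactant as the data set optimised it on its own) on channel 2, 82.9 kcal/mol, is higher than that on channel 1, 61.5 kcal/mol. On the size of the gap: the blind forecast of 12.0 kcal/mol for the gap by which channel 2 would lie below the other, both barriers taken in electronic energy at B3LYP-D3/TZVP in the gas phase (above the reactant as the data set optimised it on its own), came out 33.4 kcal/mol too large. From the calculation, the barrier in electronic energy at B3LYP-D3/TZVP in the gas phase (above the reactant as the data set optimised it on its own) of channel 2 lies 21.4 kcal/mol above that of channel 1. No winner is named among these channels: the data set holds further channels from this reactant that are not told here.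

And the two product sides? From the calculation, the reaction energy in electronic energy at B3LYP-D3/TZVP in the gas phase (between the molecules of the two sides, each as the data set optimised it on its own) on channel 2, 30.4 kcal/mol, is higher than that on channel 1, 14.4 kcal/mol.

What sets the two transition states apart? Take the bonds within each one. In the hydrogen transfer, at the transition state of channel 2, C6-H6 is further along than N7-C1. In the carbon transfer, at the transition state of channel 1, C6-O8 is less advanced than C6-N7. Finally, do the changing bonds keep pace with one another to the same degree in both? By the calculation, the synchronicity at the transition state of channel 1, 0.62, is smaller than that at the transition state of channel 2, 0.89.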